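Given `CCOc1ccc(-[c:5]2[n:6][n:8][n:7](C)[n:1]2)o1>>CCOc1ccc([C:5]#[N+:1][N-:7]C)o1.[N:6]#[N:8]`, the forecaster thought of a single event in which both ring bonds to the departing nitrogen pair would break together. The step drawn here, read from left to right, is a loss of dinitrogen from a 2,5-disubstituted tetrazole to a nitrile imine.

The reactant `CCOc1ccc(-[c:5]2[n:6][n:8][n:7](C)[n:1]2)o1` is a five-membered ring of one carbon and four nitrogens, joined in the order C5, N6, N8, N7, N1 and back to C5. A methyl group stands on N7, and C5 bears a furan ring that carries an ethoxy group. Two bonds break, C5-N6 and N7-N8. N6 and N8 are neighbours in the ring, so the molecule that leaves, `N#N`, is made of atoms already bonded to each other. C5 and N7 are joined to each other only through N1, which stands at the centre of the chain in `CCOc1ccc([C:5]#[N+:1][N-:7]C)o1`. In that chain C5-N1 is drawn as a triple bond, N1 carries a formal positive charge and N7 a formal negative one. The methyl group stays on N7 and the furan ring stays on C5.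

The forecaster reasoned that the donor group on C5 and the methyl group on N7 would stabilise the emerging dipole and pull the barrier down somewhat. It reasoned that the stabilisation of the ring would still have to be given up. Two ring bonds would have to stretch past their normal lengths before the strong triple bond of dinitrogen could form. The forecaster judged that these costs would outweigh the help of the two groups. The forecaster assumed that the driving force in electronic energy would be modest. It concluded that the transition state should stand centrally between reactant and products. The forecaster pictured a loosened ring at that point, with both bonds to the departing pair long. Both breaking bonds should be stretched to a similar length. The forecaster expected C5-N6 to be slightly longer than N7-N8 because the furanyl donor should stabilise positive character at C5.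

The computed path can now be followed from the reactant. The calculation locates a saddle point with a single imaginary frequency of 436i cm-1. The path runs in one stage.

Of the two breaking bonds, the one at carbon runs from a C5-N6 distance of 1.37 Å at the reactant end of the path to a C5-N6 distance of 1.79 Å at the transition state. On that distance, the forecast of 2.05 Å for C5-N6 was 0.26 Å too long. The breaking bond between the nitrogens opens from an N7-N8 distance of 1.32 Å at the reactant end of the path to an N7-N8 distance of 2.05 Å at the transition state. The forecast of 1.95 Å for N7-N8 was 0.10 Å too short, which counts as a hit. The guess that C5-N6 would be slightly longer than N7-N8 at the transition state does not hold: it is the shorter bond.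

That brings up the question of how high the saddle point stands. Energies are given in electronic energy at ωB97M-V/def2-TZVP//B3LYP-D3(BJ)/def2-SVP in the gas phase, unless something else is named, and a barrier is counted from the minimum at the reactant end of the path. Across the whole step, the calculation arrives at a reaction energy in electronic energy between the minima at the two ends of the path at ωB97M-V/def2-TZVP//B3LYP-D3(BJ)/def2-SVP in the gas phase that comes to 22.3 kcal/mol. At this level the step runs uphill, so the forecaster's guess of a modest driving force was too favourable. Surroundings enter through continuum models of two solvents. Going from the gas phase to a conductor-like polarizable continuum model of toluene at B3LYP-D3(BJ)/def2-SVP, in electronic energy, raises the barrier, counted from the reactant at its lowest located minimum, by 1.8 kcal/mol. Going from the gas phase to a conductor-like polarizable continuum model of acetonitrile at B3LYP-D3(BJ)/def2-SVP, in electronic energy, raises the barrier, counted from the reactant at its lowest located minimum, by 3.2 kcal/mol. With the saddle point and the minima on both sides kept as optimised at B3LYP-D3(BJ)/def2-SVP, the barrier in electronic energy above the minimum at the reactant end of the path in the gas phase comes to 42.6 kcal/mol at B3LYP-D3(BJ)/def2-SVP, 40.7 kcal/mol at B3LYP/6-31G(d), 49.5 kcal/mol at M06-2X/def2-TZVP, 50.3 kcal/mol at ωB97X-D/def2-TZVP and 49.9 kcal/mol at ωB97M-V/def2-TZVP. The blind forecast of 42.0 kcal/mol for the barrier in electronic energy above the minimum at the reactant end of the path at ωB97M-V/def2-TZVP//B3LYP-D3(BJ)/def2-SVP in the gas phase was 7.9 kcal/mol too low.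

What remains is the character of the saddle point itself. Charges are IAO charges and bond orders are Wiberg bond orders in the IAO basis, at B3LYP-D3(BJ)/def2-SVP. At the breaking bonds, the bond order of C5-N6 at the transition state, 0.55, is larger than that of N7-N8, 0.39. Elsewhere among the ring atoms, the saddle point has a bond order of 1.78 for C5-N1 at the transition state, a bond order of 2.45 for N8-N6 and a bond order of 1.41 for N1-N7. Among the charges, the path runs from 0.15 e on N7 at the reactant end of the path to -0.15 e on N7 at the transition state. The motion at the saddle point divides between the breaking bonds. Of the stretching of the two breaking bonds in the imaginary mode, C5-N6 makes up 76%, and of the stretching of the two breaking bonds in the imaginary mode, N7-N8 makes up 24%.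

How far have the breaking bonds come? C5-N6 has covered 58% of the way to its product bond order at the transition state, and N7-N8 has covered 70% of the way to its product bond order. On average the two breaking bonds stand at 64% of their change in bond order, with a synchronicity of 0.91 at the transition state. The blind forecast that the transition state would be central does not hold: the saddle point is late.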